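Question: for `C[C:1]#[N+:4][S-:9].COC[C:3](c1ncco1)=[O:7]>>COC[C@@:3]1(c2ncco2)[C:1](C)=[N:4][S:9][O:7]1`, trace the step bond by bond and state how high its barrier is.

Answer: C1-C3 and S9-O7 have to form. C3-O7 drops to a single bond, and C1-N4, drawn as a triple bond on the left, is drawn as a double bond on the right. The product is a five-membered ring. The carbonyl carbon C3 carries a methoxymethyl group and an oxazole ring, and C1 carries a methyl group. Partner A is `C[C:1]#[N+:4][S-:9]`, which bears C1, N4 and S9, and partner B is `COC[C:3](=[O:7])c1ncco1`, which bears C3 and O7. The step drawn here, read from left to right, is a 1,3-dipolar cycloaddition of a nitrile sulfide to a carbonyl group. This way round is computed here as a rival to the other one; whether partners of these two kinds take it in an experiment is not said here.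

This leaves several questions open. How long are the two new contacts at the saddle point, how far has each come, and which partner gives up charge? What does each partner pay in distortion, and how high is the barrier?

Start with the geometry. The optimised transition state has lengths of 1.99 Å for C1-C3 and 2.38 Å for S9-O7 at the transition state. The product end has a C1-C3 distance of 1.55 Å at the product end of the path and an S9-O7 distance of 1.73 Å.

For the next questions, by bond order is meant the Wiberg bond order in the IAO basis, by charge the IAO charge, at B3LYP-D3(BJ)/def2-SVP. How far has each new bond come? The transition state has C1-C3 with a bond order of 0.43 at the transition state and S9-O7 with a bond order of 0.30. C1-C3 has made 47% of its change in bond order, and S9-O7 has made 36% of its change in bond order. On average the two forming bonds stand at 41% of their change in bond order. The two bonds already present in the partners stand at C1-N4 with a bond order of 2.03 and C3-O7 with a bond order of 1.44.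

Where does this point lie between the two ends of the path? The transition state is central, and along the path the bonds change in one stage.

Which partner gives up charge? Partner A has given up 0.26 e of charge at the transition state, and partner B has taken up 0.26 e of charge at the transition state. At the sulfur end of partner A, the path runs from a charge of -0.14 e on S9 at the reactant end of the path to a charge of 0.26 e on S9 at the transition state.

Now the energies. Here, barriers are counted from the complex of the two partners; unless something else is named they are given in free energy (harmonic, 1 atm), in the gas phase, at ωB97M-V/def2-TZVP//B3LYP-D3(BJ)/def2-SVP. The calculation gives a 27.2 kcal/mol barrier in free energy (harmonic, 1 atm) above the complex of the two partners at ωB97M-V/def2-TZVP//B3LYP-D3(BJ)/def2-SVP in the gas phase.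

What does it cost to bend each partner into shape? The electronic distortion energy of partner B at B3LYP-D3(BJ)/def2-SVP in the gas phase, 13.8 kcal/mol, is smaller than that of partner A, 22.7 kcal/mol. For the whole balance of distortion and interaction, the 22.7 kcal/mol of electronic energy to distort partner A, the 13.8 kcal/mol of electronic energy to distort partner B and the electronic interaction energy of -25.1 kcal/mol between them add up to the barrier of 11.4 kcal/mol in electronic energy above the separated molecules at B3LYP-D3(BJ)/def2-SVP in the gas phase.

Where does the step end? The path closes with a reaction energy of -10.0 kcal/mol in free energy (harmonic, 1 atm) between the minima at the two ends of the path at ωB97M-V/def2-TZVP//B3LYP-D3(BJ)/def2-SVP in the gas phase.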